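`O=[C:5]1[CH:8]=[C:3](c2ccccc2)[C@H:7]1C(F)(F)F>>O=[C:5]=[CH:8]/[C:3](c1ccccc1)=[CH:7]/C(F)(F)F`

`CC(=O)O[C@@H:7]1[C:5](=O)[CH:8]=[C:3]1c1ccccc1>>CC(=O)O/[CH:7]=[C:3](\c1ccccc1)[CH:8]=[C:5]=O`

The pair shown is made of two reactions of a single class: from left to right as drawn, an electrocyclic ring opening of a cyclobutenone to a vinylketene each time.

The trifluoromethyl member and the acetoxy member share one carbon framework: a four-membered ring on the left-hand side, an open chain of the same four carbons on the right-hand side, and a phenyl group on that framework throughout. On the left-hand side of each, the cyclobutenone has its carbonyl oxygen on C5, which is bonded to C8 and to C7. C8 and C3 share the ring double bond, C3 bears the phenyl group and is bonded to C7, and C7 bears one hydrogen and the group that varies. On the right-hand side of each stands the vinylketene, with C5 at the ketene end of the chain, doubly bonded to its oxygen and to C8, and C7 at the opposite end. In both members the C5-C7 bond is gone on the right-hand side, and the ring with it. C5-C8 rises to a double bond, C3-C7 rises to a double bond, and C8-C3 drops to a single bond. The one changed group stands directly on C7, an atom whose bonds change, on both sides of each reaction. In the trifluoromethyl member it is joined to C7 through its carbon, and in the acetoxy member through an oxygen atom.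

Neither the level nor the medium changes: each number is a reaction energy at B3LYP-D3(BJ)/def2-SVP in the gas phase; both reaction energies are defined alike: the difference between the reactant and the product, each at its lowest located minimum, with the left-hand side subtracted; lower means more negative or less positive, and a lower member is named only where the two differ by more than 1.0 kcal/mol; the structures of reactants and products were optimised once, at B3LYP-D3(BJ)/def2-SVP, and their harmonic frequencies come from that level too; free energy is meant at 298.15 K, with each molecule as an ideal gas at 1 atm.

Taken in electronic energy, the reaction energy is 4.1 kcal/mol in the trifluoromethyl member's case and 1.0 kcal/mol in the acetoxy member's; the two differ by 3.1 kcal/mol, with the acetoxy member the lower.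

The trifluoromethyl member's reaction energy in free energy amounts to 2.2 kcal/mol, the acetoxy member's to -1.7 kcal/mol: a difference of 3.9 kcal/mol, and the acetoxy member lies lower.

The difference, the acetoxy member's reaction energy less the trifluoromethyl member's, is what a formal exchange would cost or give: the acetoxy member's reaction forwards together with the trifluoromethyl member's backwards.

The step from electronic energy to free energy changes the reaction energy of the trifluoromethyl member by -1.9 kcal/mol and that of the acetoxy member by -2.7 kcal/mol: the difference goes from -3.1 kcal/mol to -3.9 kcal/mol, a change of 0.8 kcal/mol.

Within the class (275 counted pairs from 256 reactions), one reaction energy shifts by 2.0 kcal/mol and a pair's difference by 0.5 kcal/mol (median sizes); in eight pairs out of ten the difference changes by 1.0 kcal/mol at most; 198 pairs can be ranked in electronic energy, and in free energy the ranking is unchanged in 188, reversed in none and lost, as too close, in 10; this pair is part of that count.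

Given a further pair from this class, the difference in free energy can be put equal to the one in electronic energy, a rule that is off by 1.0 kcal/mol or less eight times out of ten; in 188 of the 198 ranked pairs the lower member stays the same; the 0.5 kcal/mol of a difference compares with 2.0 kcal/mol for a reaction energy on its own: at least double; whether the harmonic treatment is right in itself, these counts do not say.

This pair's own difference changes by 0.8 kcal/mol between the two settings, within the rule's 1.0 kcal/mol; the ranking is the same both times: the acetoxy member lies lower in electronic energy and in free energy.

How often such an estimate holds was counted on some computed cases of the class; for further cases it may hold less often.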